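`[H]/N=[C:6](/N)[C:3](=C)[C:5](=O)[NH2:4]`

Bonds made and broken here run between C6, N4, C3 and C5: `[H]/N=[C:6](/N)[C:3](=C)[C:5](=O)[NH2:4]>>C=[C:3]=[C:5]=O.N=[C:6](N)[NH2:4]`. What changes in this step is this: a carbon-nitrogen bond forms, a carbon-carbon bond breaks, a carbon-nitrogen bond breaks and a carbon-carbon single bond becomes a double bond; the class of this step holds steps that start from one molecule, taken from two public data sets and computed anew, that share one pattern of such changes with it. For the class it counts which bonds change and which of them share an atom, nothing else in the molecule; no member has more than 10 non-hydrogen atoms.

The single reactant is an acrylamide with an amidine group on its alpha carbon. That alpha carbon is C3, which carries a terminal methylene through a double bond, the amide carbon C5 and the amidine carbon C6. C5 bears the carbonyl oxygen and the amide nitrogen N4, and N4 has two hydrogens. C6 bears an imine nitrogen with one hydrogen and an amino nitrogen. As drawn, N4 and C6 are linked through C5 and C3, with those two carbons between them. C6-N4 forms as the new bond. C6-C3 breaks and C5-N4 breaks, which takes N4 off the amide carbon and C6 off the alpha carbon. C5-C3 rises to a double bond. At the saddle point the reacting atoms C3, C5, N4 and C6 form a ring of four atoms. Two molecules come out: guanidine, where C6 now bears three nitrogens, and propadienone, a cumulated chain in which C3 has double bonds to both of its carbon neighbours and C5 bears the oxygen and C3 alone.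

Electronic energies in the gas phase, barriers from the minimum at the reactant end of the path; both levels on geometries from B3LYP-D3(BJ)/def2-SVP. At M06-2X/def2-TZVP this step's barrier is 91.5 kcal/mol, at ωB97M-V/def2-TZVP 91.3 kcal/mol: a move by -0.2 kcal/mol. Over 419 steps of the class, computed alike, that change has a median of +0.1 kcal/mol; its middle eight tenths run from -1.2 kcal/mol to +1.2 kcal/mol: this step lies inside that span. A small median move, +0.1 kcal/mol: the allowance is what to mind; take the barrier at M06-2X/def2-TZVP of a next step computed alike and add the median of its class; the barrier at ωB97M-V/def2-TZVP should lie within 1.3 kcal/mol of that: in the class itself that held for eight of ten or more of the steps. Left as it stands, this step's 91.5 kcal/mol at M06-2X/def2-TZVP lies 0.2 kcal/mol from its barrier at ωB97M-V/def2-TZVP; the class's median added gives a sum of 91.6 kcal/mol, 0.3 kcal/mol away: within the allowance; here the barrier at M06-2X/def2-TZVP taken as it is lies nearer than the sum. This step belongs to the 419 steps counted.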